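`C[C:3]1=[C:5](F)[CH2:6][S:7](=O)(=O)[CH2:1]1>>C[C:3]([C:5](F)=[CH2:6])=[CH2:1].O=[S:7]=O`

`C[C:3]1=[C:5]([N+](=O)[O-])[CH2:6][S:7](=O)(=O)[CH2:1]1>>C[C:3]([C:5]([N+](=O)[O-])=[CH2:6])=[CH2:1].O=[S:7]=O`

The pair shown is made of two reactions of a single class: from left to right as drawn, a cheletropic loss of sulfur dioxide from a 3-sulfolene to a diene each time.

The single change between the two structures is the group on C5: a fluorine atom in the fluoro member, a nitro group in the nitro member. On the left-hand side of each reaction stands one molecule, a sulfolene ring of five atoms, C1, C3, C5, C6 and S7, with a double bond between C3 and C5 and two oxygens on S7. On the right-hand side stand two molecules: an open-chain diene and sulfur dioxide. In both members, C6-S7 breaks and C1-S7 breaks, and S7 leaves the ring with its two oxygens. C6-C5 rises to a double bond, C3-C1 rises to a double bond, and C5-C3 drops to a single bond. The diene is a chain of C1, C3, C5 and C6 with a double bond at each end. The changed group sits on C5 on both sides. C5 is itself an atom whose bonds change, as part of C6-C5 and C5-C3, and it stands next to C6, the carbon that parts from S7. In the diene, the group is on an inner carbon of the chain, next to the methylene end C6.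

The same structures, those optimised in the gas phase, are used in both media; neither the kind of energy nor the level changes: each number is an electronic reaction energy at B3LYP-D3(BJ)/def2-SVP; a difference of 1.0 kcal/mol or less is too close to call; above that, the lower reaction energy is the more negative or less positive one; one definition serves both members: right-hand side less left-hand side, taken between the separate, relaxed molecules of the two sides.

The fluoro member's reaction energy in the gas phase amounts to 5.1 kcal/mol, the nitro member's to 9.7 kcal/mol: the fluoro member is lower in reaction energy by 4.6 kcal/mol.

The fluoro member has a reaction energy of 6.8 kcal/mol in a conductor-like polarizable continuum model of toluene, the nitro member one of 11.7 kcal/mol: the fluoro member is lower in reaction energy by 4.9 kcal/mol.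

The difference, the nitro member's reaction energy less the fluoro member's, is what a formal exchange would cost or give: the nitro member's reaction forwards together with the fluoro member's backwards.

Putting the conductor-like model of toluene in place of the gas phase shifts the fluoro member's reaction energy by +1.7 kcal/mol and the nitro member's by +2.0 kcal/mol; the difference reads +4.6 kcal/mol in the gas phase and +4.9 kcal/mol in the conductor-like model of toluene and so changes by 0.3 kcal/mol.

Within the class (365 counted pairs from 285 reactions), a pair's difference changes by a median of 0.2 kcal/mol, against 1.7 kcal/mol for a reaction energy alone, both as sizes; in eight pairs out of ten the change is 0.5 kcal/mol or less; a lower member can be named in the gas phase in 269 pairs: in the conductor-like model of toluene the same member is lower in 262, the other in none, and the call is too close in 7; that count includes this pair.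

For one more pair from the class, no correction is applied: the difference in the gas phase is taken over in the conductor-like model of toluene, and eight times out of ten that misses by 0.5 kcal/mol or less; in 262 of the 269 ranked pairs the lower member stays the same; one reaction energy alone shifts by 1.7 kcal/mol in the median, at least double the 0.2 kcal/mol of a difference; the accuracy of the continuum model is not what these counts test.

Held against that rule, this pair's difference changes by 0.3 kcal/mol, within the rule's 0.5 kcal/mol; and the fluoro member keeps the lower reaction energy from the gas phase to the conductor-like model of toluene.

How often such an estimate holds was counted on some computed cases of the class; for further cases it may hold less often.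

With the geometries unchanged, a better level, ωB97M-V/def2-TZVP, gives gas-phase reaction energies of +15.1 kcal/mol for the fluoro member and +19.0 kcal/mol for the nitro member.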